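Two bonds have to form and two have to break in `C[S:9](C)=O.O=[N+]([O-])c1ccc([C:6](=[O:3])[O:8][OH:1])cc1>>C[S:9](C)(=O)=[O:1].O=[N+]([O-])c1ccc([C:6]([OH:3])=[O:8])cc1`: S9-O1 and H1-O3 form, O1-H1 and O1-O8 break. O1 ends up on S9, and H1 ends up on O3. On the carbon side, C6-O3 drops to a single bond and O8-C6 rises to a double bond.

The step drawn here, read from left to right, is an oxidation of a sulfoxide to a sulfone by a peracid.

Before I plan around this step I want one figure for its barrier, and that is where the trouble starts. How high is the climb? Which kind of energy do I quote? From which starting point do I count it?

Unless something else is named, an energy here is an electronic energy at ωB97M-V/def2-TZVP on geometries from B3LYP-D3(BJ)/def2-SVP in the gas phase, and a barrier is counted from the separated molecules. On that basis the step faces a barrier of 14.8 kcal/mol in electronic energy above the separated molecules at ωB97M-V/def2-TZVP//B3LYP-D3(BJ)/def2-SVP in the gas phase. That is the bare electronic energy of the saddle point. What happens to it as each term goes in?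

With zero-point energy counted, the step shows a barrier of 14.8 kcal/mol in electronic energy with zero-point energy above the separated molecules at ωB97M-V/def2-TZVP//B3LYP-D3(BJ)/def2-SVP in the gas phase. Enthalpy brings a barrier of 14.9 kcal/mol in enthalpy above the separated molecules at ωB97M-V/def2-TZVP//B3LYP-D3(BJ)/def2-SVP in the gas phase. The next figure is the gap between the starting point and the saddle point that ties a barrier to a rate. The harmonic free energy gives a barrier of 25.3 kcal/mol in free energy (harmonic, 1 atm) above the separated molecules at ωB97M-V/def2-TZVP//B3LYP-D3(BJ)/def2-SVP in the gas phase. Low modes are the next choice to make. Treated after Grimme, they give a barrier of 27.3 kcal/mol in free energy (low modes after Grimme, 1 atm) above the separated molecules at ωB97M-V/def2-TZVP//B3LYP-D3(BJ)/def2-SVP in the gas phase. The standard state is the last choice on my list. Moved to the molar scale, the harmonic free energy gives a barrier of 23.4 kcal/mol in free energy (harmonic, 1 M) above the separated molecules at ωB97M-V/def2-TZVP//B3LYP-D3(BJ)/def2-SVP in the gas phase. The low-mode treatment after Grimme on that same scale gives a barrier of 25.4 kcal/mol in free energy (low modes after Grimme, 1 M) above the separated molecules at ωB97M-V/def2-TZVP//B3LYP-D3(BJ)/def2-SVP in the gas phase.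

Every one of those counts began at the separated molecules. The two partners also form a complex at the reactant end of the path, and that minimum is a starting point of its own. Counted from that complex, the step faces a barrier of 18.9 kcal/mol in electronic energy above the complex of the two partners at ωB97M-V/def2-TZVP//B3LYP-D3(BJ)/def2-SVP in the gas phase. Zero-point energy brings a barrier of 18.2 kcal/mol in electronic energy with zero-point energy above the complex of the two partners at ωB97M-V/def2-TZVP//B3LYP-D3(BJ)/def2-SVP in the gas phase. Enthalpy brings a barrier of 17.7 kcal/mol in enthalpy above the complex of the two partners at ωB97M-V/def2-TZVP//B3LYP-D3(BJ)/def2-SVP in the gas phase. The harmonic free energy gives a barrier of 19.6 kcal/mol in free energy (harmonic, 1 atm) above the complex of the two partners at ωB97M-V/def2-TZVP//B3LYP-D3(BJ)/def2-SVP in the gas phase. The molar scale gives a barrier of 19.6 kcal/mol in free energy (harmonic, 1 M) above the complex of the two partners at ωB97M-V/def2-TZVP//B3LYP-D3(BJ)/def2-SVP in the gas phase. Low modes after Grimme give a barrier of 18.9 kcal/mol in free energy (low modes after Grimme, 1 atm) above the complex of the two partners at ωB97M-V/def2-TZVP//B3LYP-D3(BJ)/def2-SVP in the gas phase. On the molar scale they give a barrier of 18.9 kcal/mol in free energy (low modes after Grimme, 1 M) above the complex of the two partners at ωB97M-V/def2-TZVP//B3LYP-D3(BJ)/def2-SVP in the gas phase.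

How far apart do the two zeros lie? Counted from the complex of the two partners the barrier in electronic energy at B3LYP-D3(BJ)/def2-SVP in the gas phase is 7.0 kcal/mol higher than counted from the separated molecules. Keep basis-set superposition in mind: with a double-zeta basis, partners that sit close use each other's basis functions, so the complex and the saddle point both come out a few kcal/mol too low relative to the separated molecules.

Where does the step lead? The step shows a reaction energy in electronic energy between the minima at the two ends of the path at B3LYP-D3(BJ)/def2-SVP in the gas phase that comes to -68.9 kcal/mol. The path shows a reaction energy in electronic energy between the minima at the two ends of the path at ωB97M-V/def2-TZVP//B3LYP-D3(BJ)/def2-SVP in the gas phase that comes to -82.9 kcal/mol.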